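Start with the drawn structures and see what sits where. In `CC(=O)[N-:7][N+:9](C)=[CH2:6]` the methylene carbon C6 is doubly bonded to N9, which carries a formal positive charge and a methyl group. Next to N9 stands N7, formally negative and bearing an acetyl group. In `CO/[CH:2]=[CH:5]/C` the methoxy group sits on C2 and a methyl group on C5, across a trans double bond. What has to happen? C6-C5 forms and N7-C2 forms, so a five-membered ring closes, and you arrive at `CO[C@H:2]1[N:7](C(C)=O)[N:9](C)[CH2:6][C@@H:5]1C`. The transition state has the endo shape. Endo and exo go by the alkene's methyl group here, and not by its ether group.

How high should the climb be? The forecaster reasoned that the methoxy group pushes electron density onto C5, and that C6 next to the positive nitrogen would be the end of the other partner that takes it up. It expected this pairing to keep the barrier at the low end of what such additions usually cost. The forecaster thought the acetyl group spreads out the negative charge on N7, which should add a little to the barrier. For the reaction energy, it expected a strong release from two sigma bonds replacing two pi bonds. It reasoned that losing the acetyl stabilisation and gaining a weak nitrogen-nitrogen single bond would temper that release, but it was mistaken to count that bond as gained, since N7-N9 is already single in the drawn reactant.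

Now you need a convention: what follows is electronic energy at ωB97M-V/def2-TZVP on geometries from B3LYP-D3(BJ)/def2-SVP in the gas phase wherever nothing else is named, with each barrier counted from the separated molecules. For this saddle point the calculation finds a 13.5 kcal/mol barrier in electronic energy above the separated molecules at ωB97M-V/def2-TZVP//B3LYP-D3(BJ)/def2-SVP in the gas phase. On the height of the climb, the blind forecast of 16.0 kcal/mol for the barrier in electronic energy above the separated molecules at ωB97M-V/def2-TZVP//B3LYP-D3(BJ)/def2-SVP in the gas phase lies 2.5 kcal/mol over the calculated value. The ring closure comes with a -52.5 kcal/mol reaction energy in electronic energy between the separate, relaxed molecules of the two sides at ωB97M-V/def2-TZVP//B3LYP-D3(BJ)/def2-SVP in the gas phase. The blind forecast of -31.0 kcal/mol for the reaction energy in electronic energy between the separate, relaxed molecules of the two sides at ωB97M-V/def2-TZVP//B3LYP-D3(BJ)/def2-SVP in the gas phase lies 21.5 kcal/mol over the calculated value.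

Is that the only number you may call the barrier? Walk through the kinds of energy. With zero-point energy you get a 14.7 kcal/mol barrier in electronic energy with zero-point energy above the separated molecules at ωB97M-V/def2-TZVP//B3LYP-D3(BJ)/def2-SVP in the gas phase. The next kind yields a 14.2 kcal/mol barrier in enthalpy above the separated molecules at ωB97M-V/def2-TZVP//B3LYP-D3(BJ)/def2-SVP in the gas phase. The free energy of activation is the difference in free energy between the transition state and the chosen starting point, thermal and entropic terms included. Here it comes out as a 27.8 kcal/mol barrier in free energy (harmonic, 1 atm) above the separated molecules at ωB97M-V/def2-TZVP//B3LYP-D3(BJ)/def2-SVP in the gas phase. Treat the low modes differently and you have a 28.2 kcal/mol barrier in free energy (low modes after Grimme, 1 atm) above the separated molecules at ωB97M-V/def2-TZVP//B3LYP-D3(BJ)/def2-SVP in the gas phase. Change the standard state as well and the same saddle point stands at a 26.3 kcal/mol barrier in free energy (low modes after Grimme, 1 M) above the separated molecules at ωB97M-V/def2-TZVP//B3LYP-D3(BJ)/def2-SVP in the gas phase.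

And from where do you count? The two partners can form a complex, which is a starting point of its own. From there the computed climb is a 15.0 kcal/mol barrier in electronic energy above the complex of the two partners at ωB97M-V/def2-TZVP//B3LYP-D3(BJ)/def2-SVP in the gas phase. The free energy from that zero is a 16.4 kcal/mol barrier in free energy (low modes after Grimme, 1 atm) above the complex of the two partners at ωB97M-V/def2-TZVP//B3LYP-D3(BJ)/def2-SVP in the gas phase.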